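A: In `CO[C:4]1=[N:6][C@H:9](C(C)=O)[CH2:3]1` a methoxy group sits on C4, an acetyl group sits on C9, and C3 is a methylene joined to both. The ring of the reactant has four atoms. C4 and N6 share its double bond.

B: And the other side of the arrow?

A: The drawn product is `CO[C:4](/[N:6]=[CH:9]\C(C)=O)=[CH2:3]`, an open chain. The methoxy group is still on C4 and the acetyl group is still on C9.

B: Which bonds have to change to get there?

A: C3-C9 breaks. C3-C4 rises to a double bond, N6-C9 rises to a double bond, and C4-N6 drops to a single bond. As drawn, one bond breaks and no new bond appears between atoms that were apart.

As drawn, from left to right, this step is a four-electron ring opening of a 1-azetine.

B: Then several things are open. How long is C3-C9 at the saddle point? Which end of that bond takes up electrons? Where between reactant and product does the saddle point lie?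

A: Start with the breaking bond. The optimised structures have C3-C9 measuring 1.57 Å at the reactant end of the path, and then C3-C9 measuring 2.18 Å at the transition state. For what comes next, the charges are IAO charges and the bond orders are of Wiberg's kind, in the IAO basis, at B3LYP-D3(BJ)/def2-SVP.

B: Then how far has C3-C9 moved in bond order, and what do the other three bonds look like at that point?

A: C3-C9 has made 53% of its change in bond order at the transition state. The calculation has C3-C9 with a bond order of 0.50 and C3-C4 with a bond order of 1.25. Around the nitrogen, the same structure has N6-C9 with a bond order of 1.33 and C4-N6 with a bond order of 1.46.

B: Where does that place the saddle point, and is anything hiding along the path?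

A: The transition state is central, and the path has a single stage.

B: Now the two carbons at the ends of the breaking bond. What happens to their charges?

A: The methylene end has -0.29 e on C3 at the reactant end of the path and -0.35 e on C3 at the transition state. The end with the acetyl group has -0.03 e on C9 at the reactant end of the path and 0.03 e on C9 at the transition state.

B: How high is the pass, then?

A: Energies need a convention. What follows is electronic energy at ωB97M-V/def2-TZVP on geometries from B3LYP-D3(BJ)/def2-SVP in the gas phase wherever nothing else is named, with each barrier counted from the reactant at its lowest located minimum. The climb comes out as a barrier in electronic energy above the reactant at its lowest located minimum at ωB97M-V/def2-TZVP//B3LYP-D3(BJ)/def2-SVP in the gas phase that comes to 37.7 kcal/mol.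

B: And where does the open chain end up?

A: The step ends with a 12.0 kcal/mol reaction energy in electronic energy between the separate, relaxed molecules of the two sides at ωB97M-V/def2-TZVP//B3LYP-D3(BJ)/def2-SVP in the gas phase.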